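Which bonds have to be made and broken in `FC(F)(F)/[N:1]=[CH:7]/[C:3]1=[C:5]([CH3:9])CCC1>>FC(F)(F)[NH:1]/[CH:7]=[C:3]1/CCC[C:5]1=[CH2:9]`? H9-N1 forms and H9-C9 breaks. As drawn, from left to right, this step is a [1,5] sigmatropic shift of hydrogen from a methyl group, cis to the imine carbon and facing the lone pair of nitrogen, to the nitrogen of a 1-azadiene, giving a dienamine. What do you start from? You have `[CH3:9][C:5]1=[C:3](/[CH:7]=[N:1]/C(F)(F)F)CCC1`, a five-membered ring of carbon atoms with a double bond between C3 and C5; the other three ring atoms are methylene groups. C3 carries the imine carbon C7, which bears one hydrogen and is double-bonded to N1. N1 carries a trifluoromethyl group and, as drawn, no hydrogen. C5 carries the methyl carbon C9, and H9 is one of the three hydrogens on C9. Which other bonds change as you go across the arrow? C7-N1 drops to a single bond, C3-C7 rises to a double bond, C5-C3 drops to a single bond, and C9-C5 rises to a double bond. What do you hold at the end? You now have a new N-H bond on N1, both carbon-carbon double bonds stand outside the ring, and C9 is a methylene end. On geometries from B3LYP-D3(BJ)/def2-SVP throughout: electronic energies in the gas phase, with barriers from the reactant at its lowest located minimum. This step's barrier is 34.0 kcal/mol at M06-2X/def2-TZVP and 34.3 kcal/mol at ωB97M-V/def2-TZVP: it moves by +0.3 kcal/mol. The moves of 193 steps computed alike in its class have the median +0.5 kcal/mol; eight of ten are found in the span from +0.2 kcal/mol to +0.8 kcal/mol: this step lies inside that span. For a next step computed alike, put the ωB97M-V/def2-TZVP barrier at the M06-2X/def2-TZVP barrier plus the class's median, allowance 0.3 kcal/mol: eight of ten or more of the counted steps lay inside. With nothing added this step's barriers at M06-2X/def2-TZVP and at ωB97M-V/def2-TZVP lie 0.3 kcal/mol apart; the median puts the sum at 34.5 kcal/mol, a distance of 0.2 kcal/mol: within the allowance. This step is not among the 193 steps counted.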